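A: In `C[C:1](C(C#N)C#N)([CH3:3])[N+:8](C)(C)[O-:7]>>C[C:1](C(C#N)C#N)=[CH2:3].C[N:8](C)[OH:7]` the bonds to make and break are these: H3-O7 forms, H3-C3 breaks, C1-N8 breaks.

B: What carries those atoms in the reactant?

A: N8 bears the positive formal charge and O7 the negative one. N8 also holds two methyl groups and sits on C1. C1 carries a methyl group, the carbon with the two cyano groups, and C3, and C3 is the carbon that gives up H3. C3-C1 rises to a double bond in the alkene on the product side. The oxygen O7 leaves with N8 and picks up H3.

As drawn, from left to right, this step is a Cope elimination.

B: Then there is one molecule on the left and two on the right. How high is the saddle point between them? Does that question have a single number for an answer? And from which point on the path does the count begin?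

A: We need a convention before any number. The level is ωB97M-V/def2-TZVP//B3LYP-D3(BJ)/def2-SVP in the gas phase, the energies are given in electronic energy and a barrier is counted from the reactant at its lowest located minimum, unless something else is named.

B: On that convention, where does the saddle point stand?

A: The calculation puts it at a 27.7 kcal/mol barrier above the reactant at its lowest located minimum, in electronic energy at ωB97M-V/def2-TZVP//B3LYP-D3(BJ)/def2-SVP in the gas phase.

B: That is the bare electronic energy. Now go on to zero-point energy. Where is the barrier then?

A: It stands at a 23.9 kcal/mol barrier above the reactant at its lowest located minimum, in electronic energy with zero-point energy at ωB97M-V/def2-TZVP//B3LYP-D3(BJ)/def2-SVP in the gas phase.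

B: And enthalpy?

A: Here we have a 24.1 kcal/mol barrier above the reactant at its lowest located minimum, in enthalpy at ωB97M-V/def2-TZVP//B3LYP-D3(BJ)/def2-SVP in the gas phase.

B: Next comes free energy. What exactly is the free energy of activation?

A: It is the reversible work, per mole at fixed temperature and pressure, of taking the reactant up to the transition state. For this saddle point the calculation has a 23.3 kcal/mol barrier above the reactant at its lowest located minimum, in free energy (harmonic, 1 atm) at ωB97M-V/def2-TZVP//B3LYP-D3(BJ)/def2-SVP in the gas phase. The same comparison exists at the geometry level as well: at B3LYP-D3(BJ)/def2-SVP in the gas phase, free energy (harmonic, 1 atm) in place of electronic energy lowers the barrier, counted from the reactant at its lowest located minimum, by 4.4 kcal/mol.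

B: What about the treatment of the low modes?

A: With the low modes treated after Grimme, the count comes to a 23.5 kcal/mol barrier above the reactant at its lowest located minimum, in free energy (low modes after Grimme, 1 atm) at ωB97M-V/def2-TZVP//B3LYP-D3(BJ)/def2-SVP in the gas phase.

B: And the standard state?

A: The other standard state gives a 23.3 kcal/mol barrier above the reactant at its lowest located minimum, in free energy (harmonic, 1 M) at ωB97M-V/def2-TZVP//B3LYP-D3(BJ)/def2-SVP in the gas phase, and beside it stands a 23.5 kcal/mol barrier above the reactant at its lowest located minimum, in free energy (low modes after Grimme, 1 M) at ωB97M-V/def2-TZVP//B3LYP-D3(BJ)/def2-SVP in the gas phase.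

B: Now the zero. With a single reactant molecule there are no two partners to separate. Is there still a second place to count from?

A: Yes, the minimum at the reactant end of the path is a starting point of its own. Counted from there, the calculation has a 22.7 kcal/mol barrier above the minimum at the reactant end of the path, in electronic energy at ωB97M-V/def2-TZVP//B3LYP-D3(BJ)/def2-SVP in the gas phase.

B: Where does the step lead, once `C=C(C)C(C#N)C#N` and `CN(C)O` have formed?

A: The step has a reaction energy that comes to -5.0 kcal/mol between the minima at the two ends of the path, in electronic energy at ωB97M-V/def2-TZVP//B3LYP-D3(BJ)/def2-SVP in the gas phase. The path shows a reaction energy that comes to -7.4 kcal/mol between the minima at the two ends of the path, in electronic energy at B3LYP-D3(BJ)/def2-SVP in the gas phase.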